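Let us start with what sits on the atoms that react in `Cl[C:8]([CH:6]=[CH2:2])=[CH2:9].FC(F)[CH:4]=[O:3]>>FC(F)[C@@H:4]1[CH2:2][CH:6]=[C:8](Cl)[CH2:9][O:3]1`. Chlorine sits on C8, an inner carbon of the chain, and C8 also carries the methylene end C9. Its neighbour C6 carries a hydrogen and the other methylene end, C2. In the second molecule, the difluoromethyl group sits on C4, the carbon that is double-bonded to O3.

The step drawn here, read from left to right, is a hetero-Diels-Alder reaction of a diene with a heterodienophile.

Reading across the arrow, C2-C4 forms and C9-O3 forms, so a six-membered ring closes, and that ring holds O3 as its one oxygen. C6-C8 rises to a double bond. C2-C6 drops to a single bond, C8-C9 drops to a single bond, and C4-O3 drops to a single bond. Chlorine stays on C8, and the difluoromethyl group stays on C4.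

Three questions go on the board. How high is the saddle point between these two sides? What energy separates the two sides themselves? And how far do those two numbers differ from level to level?

We locate the saddle point and the minima on both sides at B3LYP-D3(BJ)/def2-SVP in the gas phase. At the saddle point the reacting atoms form a ring of six atoms, and the arrangement is exo, with the difluoromethyl group as the reference. Every other level here is a single point on those structures.

What follows is electronic energy at B3LYP-D3(BJ)/def2-SVP in the gas phase, with each barrier counted from the separated molecules, wherever nothing else is named. The calculation finds a barrier that comes to 15.0 kcal/mol above the separated molecules, in electronic energy at B3LYP-D3(BJ)/def2-SVP in the gas phase. Between the two ends of the step lies a reaction energy that comes to -34.6 kcal/mol between the separate, relaxed molecules of the two sides, in electronic energy at B3LYP-D3(BJ)/def2-SVP in the gas phase.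

Now we hold those structures and change the basis set. The saddle point stands at a barrier that comes to 19.5 kcal/mol above the separated molecules, in electronic energy at B3LYP-D3(BJ)/def2-TZVP//B3LYP-D3(BJ)/def2-SVP in the gas phase. For the two ends we now have a reaction energy that comes to -27.0 kcal/mol between the separate, relaxed molecules of the two sides, in electronic energy at B3LYP-D3(BJ)/def2-TZVP//B3LYP-D3(BJ)/def2-SVP in the gas phase. From B3LYP-D3(BJ)/def2-SVP to B3LYP-D3(BJ)/def2-TZVP//B3LYP-D3(BJ)/def2-SVP the barrier, counted from the separated molecules, rises by 4.5 kcal/mol; both barriers are in electronic energy in the gas phase.

Next we keep that basis set and turn to another functional. This single point places the saddle point at a barrier that comes to 21.6 kcal/mol above the separated molecules, in electronic energy at ωB97M-V/def2-TZVP//B3LYP-D3(BJ)/def2-SVP in the gas phase. The two ends come out with a reaction energy that comes to -34.3 kcal/mol between the separate, relaxed molecules of the two sides, in electronic energy at ωB97M-V/def2-TZVP//B3LYP-D3(BJ)/def2-SVP in the gas phase. From B3LYP-D3(BJ)/def2-SVP to ωB97M-V/def2-TZVP//B3LYP-D3(BJ)/def2-SVP the barrier, counted from the separated molecules, rises by 6.6 kcal/mol; both barriers are in electronic energy in the gas phase.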